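`CC(C)[C:2]1=[CH:7][CH:1]=[CH:8][C@@H:5]1[SiH3:9]`

A silyl group and a hydrogen sit on C5, the saturated ring carbon of the reactant, and an isopropyl group sits on the neighbouring ring carbon C2: `CC(C)[C:2]1=[CH:7][CH:1]=[CH:8][C@@H:5]1[SiH3:9]>>CC(C)[C@@:2]1([SiH3:9])[CH:7]=[CH:1][CH:8]=[CH:5]1`. The step drawn here, read from left to right, is a [1,5]-sigmatropic shift of a silyl group around a cyclopentadiene ring. The reactant has a ring of five carbons, which runs from C2 through C7, C1 and C8 to C5 and closes back onto C2. Its two ring double bonds are C2-C7 and C1-C8, linked by the single bond C7-C1. C2 carries the isopropyl group and no hydrogen, while C7, C1 and C8 carry one hydrogen each. C5 is bonded to two ring carbons, to Si9 and to one hydrogen. Si9 bears three hydrogens, and C5 is its sole carbon neighbour. The isopropyl group is joined to C2 through a carbon that bears two methyl groups and one hydrogen. The silicon changes its place between two ring atoms that are directly bonded to each other, C5 and C2. In this step, Si9-C5 breaks and Si9-C2 forms. Within the ring, C5-C8 rises to a double bond and C7-C1 rises to a double bond, whereas C2-C7 drops to a single bond and C1-C8 drops to a single bond. One bond to silicon is lost, one is gained, and the five-membered carbon ring stays closed. The product has its ring double bonds at C7-C1 and C5-C8; C2 is now the saturated ring carbon, bearing both the isopropyl group and the silyl group, and C5 keeps its hydrogen. Both barriers are electronic energies in the gas phase, counted from the reactant at its lowest located minimum, on geometries from B3LYP-D3(BJ)/def2-SVP. This step's barrier reads 14.7 kcal/mol at B3LYP-D3(BJ)/def2-SVP and 14.6 kcal/mol at B3LYP-D3(BJ)/def2-TZVP, a move by -0.1 kcal/mol. The 212 steps of its class computed alike show -0.1 kcal/mol in the median for that change, eight of ten between -0.5 kcal/mol and +0.3 kcal/mol: this step lies inside that span. Between B3LYP-D3(BJ)/def2-SVP and B3LYP-D3(BJ)/def2-TZVP the class's median move is small, -0.1 kcal/mol: on a next step of this class computed alike it is the allowance that counts: 0.4 kcal/mol around the barrier at B3LYP-D3(BJ)/def2-SVP with the median added, as in eight of ten or more of these steps. For this step the sum is 14.6 kcal/mol and the barrier at B3LYP-D3(BJ)/def2-TZVP 14.6 kcal/mol: 0.0 kcal/mol apart, within the allowance.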